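The forecaster saw the structures and the bonds that change, and it saw no number from the calculation. The step as drawn: `Cn1c(C(=O)Nc2ccccc2COc2ccc(O[C@@H]3CCC[N:5](CCC[CH2:3][Br:1])C3)cc2)cc2sccc21>>Cn1c(C(=O)Nc2ccccc2COc2ccc(O[C@@H]3CCC[N+:5]4(CCC[CH2:3]4)C3)cc2)cc2sccc21.[Br-:1]`. The change drawn is a displacement of bromide by an amine of the same chain, which closes a ring. The amine nitrogen N5 carries a chain of four carbons, and C3 at the far end of that chain bears Br1. N5-C3 forms and C3-Br1 breaks. The product has a new five-membered ring. It is a cation with a positive charge on N5, and bromide leaves as the anion. The amide and the rest of the framework are drawn the same on both sides.

The forecaster reasoned that a neutral molecule giving a cation and an anion would find nothing to ease the developing charges in the gas phase. It reasoned that the only help would come from the attraction between the departing bromide and the growing ammonium. The alkyl groups on N5 should make it a fairly good nucleophile. The forecaster judged that closing the ring would cost some free energy because several rotors would freeze. From these points the forecaster inferred a value for the barrier. The forecaster argued that charge separation would demand a stretched C3-Br1 before the ion pair gained any stabilisation. It reasoned that the tether's geometry would favour a fairly tight approach of N5 to C3.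

Both geometries and energies stem from OrbMol v2 (a neural network potential). For the energies, the scale is gas-phase free energy (low modes after Grimme, at 298 K and 1 atm), from the reactant-side minimum. The reactant faces a barrier that comes to 21.7 kcal/mol. The blind forecast of 24.0 kcal/mol for the barrier lies 2.3 kcal/mol over the calculated value. The balance of the step is a reaction energy that comes to 8.7 kcal/mol between the two end minima, the products lying together as an ion pair. The barrier rests on one initial conformer.

Now the bonds themselves. GFN2-xTB gave the Wiberg bond orders. The two changing bonds come out with a bond order of 0.34 for N5-C3 in the transition structure beside a bond order of 0.52 for C3-Br1. For the carbon-bromine bond, the geometry gives C3-Br1 measuring 1.96 Å at the reactant end. Set beside that is C3-Br1 at 2.53 Å at the saddle. The forecast of 2.60 Å for C3-Br1 is 0.07 Å longer than the calculated value. The nitrogen-carbon bond comes to N5-C3 at 1.54 Å at the path's end. The other picture of this bond has N5-C3 at 2.04 Å at the saddle point. The forecast of 2.08 Å for N5-C3 is 0.04 Å longer than the calculated value. The potential was fitted to ωB97M-V with def2-TZVPD. The reaction energy is uphill only because nothing solvates the ions in the gas phase: in a polar solvent such a ring closure runs downhill, to the ammonium salt.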